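Notes to self on the vinyl shift in `C=[CH:1]/[N+:3](=C\N)[O-:4]>>C=[CH:1][O:4]/[N:3]=C/N`. The forecaster saw the two drawn structures, the list of changing bonds, and the level and medium that were asked for. It saw no geometry of the saddle point and no energy.

What the drawings say. The reactant `C=[CH:1]/[N+:3]([O-:4])=C\N` carries a formal positive charge on N3 and a formal negative charge on O4. C1 is the vinyl carbon bonded to N3. In the product `C=[CH:1][O:4]/[N:3]=C/N` the same carbon sits on O4, and both formal charges are gone. Two bonds change: C1-O4 forms and C1-N3 breaks. N3 and O4 are bonded to each other in both drawings, so the reacting atoms C1, N3 and O4 make a ring of three atoms at the saddle point.

Now the forecast. The forecaster pictured C1 bridging N3 and O4, with the old bond stretched and the new one expected to be only partly made. It reasoned that such a shift should be costly, because the migrating carbon would have to bridge two neighbouring heteroatoms with poorly aligned orbitals. The forecaster argued that the pi system of the vinyl group could stabilise the bridged arrangement, so the cost should be reduced against a saturated migrating group. It thought the amino group would push electron density toward N3, and that this should ease the departure of C1. The forecaster judged that the neutral product should be the stabler side. From that energy release and the bridging shape, it expected a central transition state with both changing bonds stretched well beyond ordinary single-bond lengths.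

Geometry comes next. The calculation gives C1-O4 at 1.64 Å and C1-N3 at 1.56 Å at the transition state. For the electronic side, a note on definitions: the charges are IAO charges and the bond orders are of Wiberg's kind, in the IAO basis, at B3LYP-D3(BJ)/def2-SVP on the data set's geometries. The calculation finds a bond order of 0.56 for C1-O4 at the transition state and a bond order of 0.69 for C1-N3. On how far each has come: C1-O4 has made 48% of its change in bond order, and C1-N3 has made 30% of its change in bond order. At the transition state, C1-N3 is less advanced than C1-O4. As an overall figure, on average the two forming and breaking bonds stand at 39% of their change in bond order at the transition state. The calculation also gives a synchronicity of 0.76 at the transition state. The charges in the three-atom ring are C1 with a charge of 0.11 e at the transition state, N3 with a charge of -0.03 e and O4 with a charge of -0.40 e.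

Then the energies, and the convention for them: the level is B3LYP-D3/TZVP in the gas phase and the energies are given in electronic energy, unless something else is named; a barrier is counted from the reactant as the data set optimised it on its own. The energies are the RGD1 data set's own, at B3LYP-D3/TZVP; the set assigned the saddle point to this reaction with a trained classifier and reports no path followed from it at a DFT level; bond orders and charges are ours, at B3LYP-D3(BJ)/def2-SVP on the data set's geometries. The calculation gives a barrier of 47.2 kcal/mol in electronic energy at B3LYP-D3/TZVP in the gas phase (above the reactant as the data set optimised it on its own). For the balance between the two sides it gives a reaction energy of -13.0 kcal/mol in electronic energy at B3LYP-D3/TZVP in the gas phase (between the molecules of the two sides, each as the data set optimised it on its own). For the way back it gives a 60.1 kcal/mol reverse barrier in electronic energy at B3LYP-D3/TZVP in the gas phase (above the product as the data set optimised it on its own).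

Verdicts, item by item. On the forming bond: the blind forecast of 1.95 Å for C1-O4 at the transition state came out 0.31 Å too long. On the breaking bond: the forecast of 1.85 Å for C1-N3 came out 0.29 Å too long. On where the saddle point stands: the blind forecast that the transition state would be central does not hold: the saddle point is early. On the height: the blind forecast of 36.0 kcal/mol for the barrier in electronic energy at B3LYP-D3/TZVP in the gas phase (above the reactant as the data set optimised it on its own) came out 11.2 kcal/mol too low.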